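In the furan `C[c:9]1[c:6](N)o[cH:7][cH:3]1`, the amino group sits on C6 and the methyl group on the neighbouring C9, while C7 and C3 each carry one hydrogen. The step drawn is `C[c:9]1[c:6](N)o[cH:7][cH:3]1>>C[C:9]1=[CH:3][C@@H:7]2O[C@@:6]21N`. The class of this step gathers steps that start from one molecule, drawn from a public data set and recomputed at one level, in each of which, as here, a carbon-carbon bond forms, an aromatic carbon-carbon bond becomes a double bond, two aromatic carbon-carbon bonds become single bonds and two aromatic carbon-oxygen bonds become single bonds. Membership goes by the changing bonds and by which of them share an atom, not by what else the molecule bears; the largest member has 10 non-hydrogen atoms. The five ring atoms of the reactant run C6, C9, C3, C7 and the oxygen, which links C7 back to C6. C6-C7 forms across this ring and joins the two carbons that flank the oxygen. C6-C9 drops to a single bond, C7-C3 drops to a single bond, and C9-C3 rises to a double bond. The product is bicyclic: a three-membered ring of C6, C7 and the oxygen shares the new bond with a four-membered ring of C6, C9, C3 and C7. C6 now bears the amino group, the oxygen, C7 and C9, with no hydrogen on it. C7 bears its hydrogen, the oxygen, C6 and C3. The new double bond has the methyl group at its C9 end and a hydrogen at its C3 end. Both carbons of the new bond are ring-fusion atoms, and the drawing gives each a defined configuration. B3LYP-D3(BJ)/def2-SVP for energies, geometries and harmonic frequencies alike, an ideal gas at 298.15 K and 1 atm; in this class one molecule passes through the saddle point, and barriers count from the minimum at the reactant end of the path. The Gibbs free energy of activation is the electronic barrier plus the changes in zero-point energy and thermal enthalpy, plus the entropy term, which is minus the temperature times the change in entropy. The electronic barrier of this step, 90.3 kcal/mol, becomes 88.1 kcal/mol in free energy: the correction amounts to -2.2 kcal/mol. The class is counted over 57 steps: their median correction is -2.7 kcal/mol, and four in five of them fall between -3.5 kcal/mol and -1.8 kcal/mol; the step told here lies inside that range. Taking 2.7 kcal/mol off the electronic barrier of each of these steps gave the one in free energy to within 0.9 kcal/mol in at least four cases in five: the margin to keep. For this step the median correction gives 87.6 kcal/mol, the computed barrier 88.1 kcal/mol: a gap of 0.5 kcal/mol, inside the margin.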